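What sits on the reacting atoms? Take the tert-butyl member, `CC(C)(C)[C:3]1=[C:5](Cl)[CH2:8][C:7](=[O:6])[CH2:2]1`: a five-membered ring with a ketone carbon, C7, between two methylene carbons, C2 and C8. C2 is bonded to C3 and C8 to C5, and C3 and C5 share the ring double bond. C5 bears a chlorine atom in all four members, and C3 bears the group that varies.

Which bonds must change? The whole event is written in `CC(C)(C)[C:3]1=[C:5](Cl)[CH2:8][C:7](=[O:6])[CH2:2]1>>CC(C)(C)[C:3]([C:5](Cl)=[CH2:8])=[CH2:2].[C-:7]#[O+:6]`. Two bonds break, C8-C7 and C2-C7, and C7 leaves with O6 as carbon monoxide. C8-C5 rises to a double bond, C3-C2 rises to a double bond, C7-O6 rises to a triple bond, and C5-C3 drops to a single bond.

What differs, then? The other three reactants are the chloro member `[O:6]=[C:7]1[CH2:8][C:5](Cl)=[C:3](Cl)[CH2:2]1`, the trifluoromethyl member `[O:6]=[C:7]1[CH2:8][C:5](Cl)=[C:3](C(F)(F)F)[CH2:2]1` and the trimethylsilyl member `C[Si](C)(C)[C:3]1=[C:5](Cl)[CH2:8][C:7](=[O:6])[CH2:2]1`. In each, the varied group stands directly on a carbon of the ring double bond, beside the chlorine on C5. The tert-butyl and trifluoromethyl groups join C3 through carbon, the trimethylsilyl group through silicon, and the chloro group is a single atom. The tert-butyl and trimethylsilyl groups each carry three methyl groups on the attached atom, and the trifluoromethyl group carries three fluorine atoms.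

Can the structures alone say anything about the barriers? The forecaster reasoned that two things should set the order: how well the group would stabilise the developing diene, and how much opening the ring would relieve the pressure between the group and the neighbouring chloro group. The forecaster expected that the tert-butyl group would give the lowest barrier. Opening the ring should spread it apart from the chlorine, and its mild electron release should help as well. The trimethylsilyl group was expected to come second, with its long bond to carbon leaving less to relieve and some stabilisation of the diene still expected. The chloro group should come third, being small and only weakly conjugating, with nothing to relieve. The forecaster judged that the trifluoromethyl group would give the highest barrier, and it reasoned that strong electron withdrawal would deactivate the carbon that had to join the diene.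

A test of this needs four barriers on one footing. Energies are given in electronic energy at ωB97M-V/def2-TZVP//B3LYP-D3(BJ)/def2-SVP in the gas phase, unless something else is named, and a barrier is counted from the minimum at the reactant end of the path. The blind forecast that the barriers would rise in the order the tert-butyl member, the trimethylsilyl member, the chloro member and the trifluoromethyl member does not hold: in rising order of the barrier in electronic energy above the minimum at the reactant end of the path at ωB97M-V/def2-TZVP//B3LYP-D3(BJ)/def2-SVP in the gas phase: the trifluoromethyl member, 56.4 kcal/mol, and the trimethylsilyl member, 56.7 kcal/mol, about the same; the chloro member, 58.1 kcal/mol; the tert-butyl member, 59.8 kcal/mol.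

How wide is the whole spread? The series covers a range of 3.4 kcal/mol between the lowest and the highest value of the barrier in electronic energy above the minimum at the reactant end of the path at ωB97M-V/def2-TZVP//B3LYP-D3(BJ)/def2-SVP in the gas phase in the series. The method behind the geometries gives a range of 3.2 kcal/mol between the lowest and the highest value of the barrier in electronic energy above the minimum at the reactant end of the path at B3LYP-D3(BJ)/def2-SVP in the gas phase in the series.

Does the overall energy change vary along with the barriers? In rising order of the reaction energy in electronic energy between the minima at the two ends of the path at ωB97M-V/def2-TZVP//B3LYP-D3(BJ)/def2-SVP in the gas phase: the trifluoromethyl member, 24.9 kcal/mol, and the chloro member, 25.6 kcal/mol, and the trimethylsilyl member, 25.7 kcal/mol, and the tert-butyl member, 25.8 kcal/mol, about the same.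

That leaves the transition state itself, and one convention comes in here: bond orders are Wiberg bond orders in the IAO basis and charges are IAO charges, at B3LYP-D3(BJ)/def2-SVP. The transition state is central in all four members. How do C8-C7 and C2-C7 compare in each member? C8-C7 has made 59% of its change in bond order at the transition state of the tert-butyl member, and C2-C7 has made 58% of its change in bond order. At the transition state of the tert-butyl member, C8-C7 and C2-C7 are about equally far along. Turning to the chloro member, C8-C7 has made 58% of its change in bond order at the transition state of the chloro member, and C2-C7 has made 58% of its change in bond order. C2-C7 and C8-C7 are about equally far along at the transition state of the chloro member. Next, C8-C7 has made 60% of its change in bond order at the transition state of the trifluoromethyl member, and C2-C7 has made 57% of its change in bond order. At the transition state of the trifluoromethyl member, C8-C7 and C2-C7 are about equally far along. Then C8-C7 has made 60% of its change in bond order at the transition state of the trimethylsilyl member, and C2-C7 has made 56% of its change in bond order. C8-C7 and C2-C7 are about equally far along at the transition state of the trimethylsilyl member.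

A bond order is one measure; what does a distance say? The optimised structures have C2-C7 at 2.11 Å at the transition state of the tert-butyl member and C2-C7 at 2.13 Å at the transition state of the chloro member. Beside these stand C2-C7 at 2.10 Å at the transition state of the trifluoromethyl member and C2-C7 at 2.09 Å at the transition state of the trimethylsilyl member.

What charge does C2 carry at that point? The calculation assigns a charge of -0.26 e on C2 at the transition state of the tert-butyl member and a charge of -0.28 e on C2 at the transition state of the chloro member. The remaining two members carry a charge of -0.25 e on C2 at the transition state of the trifluoromethyl member and a charge of -0.24 e on C2 at the transition state of the trimethylsilyl member.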